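`c1ccc(C[NH2+:5][BH3-:9])cc1.[CH2:8]=[O:4]>>c1ccc(C[NH:5][BH2:9])cc1.[CH3:8][OH:4]`

`c1ccc(C[NH2+:5][BH3-:9])cc1.C[CH:8]=[O:4]>>c1ccc(C[NH:5][BH2:9])cc1.C[CH2:8][OH:4]`

The two reactions shown share their class: either one, taken from left to right as drawn, is a transfer of two hydrogens from an amine borane to a carbonyl group.

Both reactions have the same amine borane on the left-hand side and the same boron-nitrogen compound on the right-hand side. In the amine borane, N5 is bonded to B9, H5 stands on N5 and H9 on B9; N5 bears a formal positive charge and B9 a formal negative charge. Beside it stands a carbonyl compound with the double bond C8-O4: formaldehyde in the hydrogen member, acetaldehyde in the methyl member. The right-hand side holds the boron-nitrogen compound, with no formal charges, and an alcohol: methanol in the hydrogen member, ethanol in the methyl member. The bonds H5-O4 and H9-C8 are present on the right-hand side and absent on the left-hand side, while H5-N5 and B9-H9 are gone. C8-O4 drops to a single bond. The one group that is changed is the group on C8: a hydrogen atom in the hydrogen member, a methyl group in the methyl member. On each side of each reaction this group stands directly on C8, one of the atoms whose bonds change.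

Reactants and products keep the structures optimised at B3LYP-D3(BJ)/def2-SVP, at whichever level their energy is computed; gas phase and electronic energy are common to the four reaction energies; a difference of 1.0 kcal/mol or less is too close to call; above that, the lower reaction energy is the more negative or less positive one; both reaction energies are defined alike: the difference between the separate, relaxed molecules of the two sides, with the left-hand side subtracted. At B3LYP/def2-SVP the reaction energy of the hydrogen member is -25.9 kcal/mol and that of the methyl member -20.1 kcal/mol; the hydrogen member's reaction energy is the lower of the two, by 5.8 kcal/mol. At B3LYP-D3(BJ)/def2-SVP the hydrogen member shows a reaction energy of -24.9 kcal/mol, the methyl member one of -19.4 kcal/mol; the hydrogen member's reaction energy is the lower of the two, by 5.5 kcal/mol. On paper, the methyl member's reaction forwards and the hydrogen member's backwards add up to an exchange, whose energy is the methyl member's reaction energy less the hydrogen member's. The step from B3LYP/def2-SVP to B3LYP-D3(BJ)/def2-SVP changes the reaction energy of the hydrogen member by +1.0 kcal/mol and that of the methyl member by +0.7 kcal/mol: the difference goes from +5.8 kcal/mol to +5.5 kcal/mol, a change of 0.3 kcal/mol. The count for this class covers 271 pairs built from 249 reactions: by size, reaction energies shift by 0.5 kcal/mol in the median and differences change by 0.3 kcal/mol; eight in ten differences change by no more than 0.6 kcal/mol; of 202 pairs with a lower member at B3LYP/def2-SVP, that member is still the lower at B3LYP-D3(BJ)/def2-SVP in 187, the other one in none, and the call is too close in 15; this pair is part of that count. If the pair is a new one of this class, the difference at B3LYP-D3(BJ)/def2-SVP can be put equal to the one at B3LYP/def2-SVP, a rule that is off by 0.6 kcal/mol or less eight times out of ten; the lower member stays the lower in 187 of 202 pairs that can be ranked; for a single reaction energy the median shift is 0.5 kcal/mol, above the difference's 0.3 kcal/mol yet under two times that; the counts compare one setting with the other and give no verdict on either level. Held against that rule, this pair's difference changes by 0.3 kcal/mol, within the rule's 0.6 kcal/mol; at B3LYP/def2-SVP as at B3LYP-D3(BJ)/def2-SVP, the lower reaction energy belongs to the hydrogen member.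

How often such an estimate holds was counted on some computed cases of the class; for further cases it may hold less often.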